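On seeing `c1cccc(n1)CNc1nc(nc2c1ncn2C(C)C)N[C@@H]([C:2](C)([O:8][C:4](=[O:9])C)[CH3:5])CC>>n1(C(C)C)c2c(c(NCc3ccccn3)nc(N[C@H](CC)[C:2](C)=[CH2:5])n2)nc1.[O:8]=[C:4](C)[OH:9]`, the forecaster pictured the carbonyl oxygen O9 reaching for H5 on the methyl carbon C5.

This is a loss of acetic acid from an acetate.

What do the drawn structures settle? In the reactant, C2 carries two methyl groups, the oxygen O8 of the acetate and a carbon that bears an ethyl group and an amino nitrogen. That nitrogen links the chain to a purine, which also carries a pyridylmethyl amino group and an isopropyl group. Between reactant and products, O9-H5 forms, while C2-O8 and C5-H5 break. C4-O9 turns into a single bond, O8-C4 becomes a double bond, and C2-C5 rises to a double bond.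

How far should C2-O8 stretch at the saddle point? The forecaster expected the step to be concerted but strongly asynchronous. It reasoned that heterolysis of the carbon-oxygen bond would run ahead of the proton transfer. It pictured a tight ion pair of a tertiary cation and an acetate plucking a proton. The forecaster judged that C2 would support this positive charge well, and it expected C2-O8 to be greatly stretched.

And C5-H5? The forecaster expected only a moderate stretch here. It reasoned that a strongly basic oxygen would be pulling on a fairly acidic hydrogen beside the cation. The proton should sit nearer carbon than oxygen.

How high should the barrier be? The forecaster reasoned from the barrier of simple tertiary acetates. It thought the amino nitrogen on the neighbouring carbon would slightly disfavour a cation at C2. The nitrogen-hydrogen group might reach toward the acetate oxygens, and the large polarizable ring system could stabilise the charge-separated transition state. The forecaster concluded that these effects would roughly cancel, with perhaps a small net lowering.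

Now the energy of the step. Both energies and geometries were produced by OrbMol v2 (a neural network potential). The potential was trained to match ωB97M-V/def2-TZVPD. Each electronic energy carries a correction from a small network taught on similar steps at the potential's target DFT level. Energies are gas-phase electronic energy, counted from the starting minimum. For this loss of acetic acid the calculation arrives at a barrier that comes to 38.6 kcal/mol. The blind guess of 41.0 kcal/mol for the barrier came out 2.4 kcal/mol too high. The barrier is that of a single starting conformer.

What does the step cost overall? The two sides are separated by a reaction energy of 7.5 kcal/mol between the path's two minima, where the products stay together as one complex.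

Next, the bonds, one at a time. The bond orders are of Wiberg's kind, computed with GFN2-xTB.

What has become of the bond to O8? The computed structure has a C2-O8 bond order of 0.20 in the transition state. The two lengths to compare are C2-O8 at 1.47 Å at the reactant end of the path and C2-O8 at 2.21 Å at the saddle point. The guess of 2.40 Å for C2-O8 proved 0.19 Å too long.

What do the neighbouring bonds show? Around C4 and C2 stand a C4-O9 bond order of 1.43, an O8-C4 bond order of 1.50 and a C2-C5 bond order of 1.34.

Where does H5 stand? On the oxygen side, acetic acid has O9-H5 at 0.98 Å at the end of the path. The computed saddle point has O9-H5 measuring 1.42 Å at the saddle point, together with an O9-H5 bond order of 0.27.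

That leaves the carbon side. Here the computation returns a C5-H5 bond order of 0.55. The two lengths to compare are C5-H5 at 1.08 Å at the path's start and C5-H5 at 1.25 Å at the saddle point. The guess of 1.27 Å for C5-H5 proved 0.02 Å too long. Zero-point energy is missing from the electronic energies, while a hydrogen moves in this step. A hydrogen bond that is not drawn joins a hydrogen on nitrogen to O8 in the transition structure and at the end.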